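In `C[CH:4]=[C:6]=O.O=[C:9]=[CH:5]Br>>C[C@@H:4]1[C:6](=O)[C@@H:5](Br)[C:9]1=O`, C4-C9 and C6-C5 look like the bonds to make; what has to be broken?

As drawn, from left to right, this step is a [2+2] cycloaddition of two ketenes to a cyclobutane-1,3-dione.

C4-C9 and C6-C5 are indeed the two new bonds, and each joins one ketene to the other. No bond is lost outright: C4-C6 drops to a single bond, and C5-C9 drops to a single bond. On the left stands methylketene, `C[CH:4]=[C:6]=O`, in which C4 carries a methyl group and a hydrogen and is double-bonded to C6, the carbon that holds the oxygen. Beside it stands bromoketene, `O=[C:9]=[CH:5]Br`, in which C5 carries a bromine and a hydrogen and is double-bonded to C9, the carbon that holds the other oxygen. On the right, `C[C@H:4]1[C:9](=O)[C@H:5](Br)[C:6]1=O` is a four-membered carbon ring running C4, C6, C5, C9. C6 and C9 are its carbonyl carbons, with the methyl group on C4 and the bromine on C5. Both C4 and C5 are drawn with a set configuration.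

The comparison is of electronic energies in the gas phase; each reaction energy is taken between the separate, relaxed molecules of the two sides; one set of geometries, optimised at B3LYP-D3(BJ)/def2-SVP, serves both levels. This step's reaction energy is -26.2 kcal/mol at B3LYP/def2-SVP and -31.6 kcal/mol at B3LYP-D3(BJ)/def2-SVP: the reaction energy shifts by -5.4 kcal/mol. Among the 52 steps counted for this class, the shift has its median at -7.3 kcal/mol; -7.9 kcal/mol to -5.2 kcal/mol holds eight of ten; this step is not among those counted; it lies inside that span. On a further step of the class, the class's rule gives its reaction energy at B3LYP-D3(BJ)/def2-SVP as the one at B3LYP/def2-SVP less 7.3 kcal/mol, with a margin of 2.1 kcal/mol, as far as that span reaches from the median; what the margin covers is the shift's spread among the counted steps, not the error of either level. Worked on this step, -26.2 kcal/mol less 7.3 kcal/mol makes -33.5 kcal/mol, against -31.6 kcal/mol at B3LYP-D3(BJ)/def2-SVP; the difference, 1.9 kcal/mol, is inside the margin.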